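Let me read the drawing before anything else. The step is `COC(C[C@:9](C)([CH3:7])[Se@:4](C)=[O:1])OC>>COC(C[C:9](C)=[CH2:7])OC.C[Se:4][OH:1]`.

The step drawn here, read from left to right, is a selenoxide syn elimination.

On the left, C9 carries four groups: Se4, C7, a second methyl group, and a methylene that leads to a carbon with two methoxy groups. C7 is a methyl carbon, and H7 is one of its hydrogens. Se4 carries C9, a methyl group of its own, and O1, drawn with a double bond. That gives me a chain I can walk along: H7 on C7, C7 on C9, C9 on Se4, Se4 on O1. On the right, `[CH2:7]=[C:9](C)CC(OC)OC` has C9 and C7 joined by a double bond, and the carbon with the two methoxy groups looks the same as on the left. The other product, `C[Se:4][OH:1]`, has the former H7 on O1, O1 singly bonded to Se4, and the methyl group still on Se4.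

I count the drawn changes now. H7-O1 forms. H7-C7 breaks. C9-Se4 breaks. C7-C9 rises to a double bond. One hydrogen moves from carbon to oxygen, and selenium leaves carbon. I have the bonds. Now I need the path, and I fix the terms for it.

Unless something else is named, barriers are counted from the minimum at the reactant end of the path and given in electronic energy, in the gas phase, at B3LYP-D3(BJ)/def2-SVP. Charges are IAO charges and bond orders are Wiberg bond orders in the IAO basis.

I take three bonds in turn: H7-O1, H7-C7, C9-Se4. 4% into the stretch of the path in which the bonds change, the electronic energy at B3LYP-D3(BJ)/def2-SVP in the gas phase stands at 3.8 kcal/mol above the minimum at the reactant end of the path; H7-O1 is 1.97 Å long (bond order 0.06), H7-C7 is 1.11 Å long (0.89), C9-Se4 is 2.22 Å long (0.71).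

Where does the transition state lie? The transition state comes at 50% of the stretch of the path in which the bonds change. How high is the climb to it? The calculation has a 15.5 kcal/mol barrier above the minimum at the reactant end of the path, in electronic energy at B3LYP-D3(BJ)/def2-SVP in the gas phase. Beside it stands a 23.8 kcal/mol barrier above the minimum at the reactant end of the path, in electronic energy at ωB97M-V/def2-TZVP//B3LYP-D3(BJ)/def2-SVP in the gas phase.

Next I turn to the two bonds at H7. Do H7-C7 and H7-O1 change together or one after the other? Along the path H7-C7 and H7-O1 change together. How do all three drawn bonds stand at the transition state? At the transition state, H7-O1, H7-C7 and C9-Se4 are about equally far along. How far along are they there on average? At the transition state the three forming and breaking bonds stand, on average, at 46% of their change in bond order; under 40% counts as early and over 60% as late, so it is central; the per cent of the stretch measures something else, the place on the way.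

One more thing about the whole path. Along the path the bonds change in one stage.

I return to the same three bonds, H7-O1, H7-C7 and C9-Se4. 75% into the stretch of the path in which the bonds change, the electronic energy at B3LYP-D3(BJ)/def2-SVP in the gas phase stands at 3.8 kcal/mol above the minimum at the reactant end of the path; H7-O1 is 0.99 Å long (bond order 0.76), H7-C7 is 1.78 Å long (0.11), C9-Se4 is 2.74 Å long (0.13).

From the point at 75% of that stretch the energy has 13.3 kcal/mol yet to fall to the minimum at the product end of the path. I close the count with a reaction energy of -9.5 kcal/mol between the minima at the two ends of the path, in electronic energy at B3LYP-D3(BJ)/def2-SVP in the gas phase.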